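Notes to self on two sulfur ylides. As drawn: `C[CH:1]([CH3:3])[S@@+:6](C)[CH-:9]c1cccc(F)c1>>C[CH:1]=[CH2:3].C[S:6][CH2:9]c1cccc(F)c1`. The partners are `C[CH:1]([CH3:3])[S@@+:6](C)[CH-:9]c1cccc(F)c1` for the 3-fluorophenyl member and `C[CH:1]([CH3:3])[S@+:6](C)[CH-:9]c1ccc(F)cc1` for the 4-fluorophenyl member. Sulfur S6 has a formal plus charge and carries a methyl group, the isopropyl carbon C1 and the carbanion carbon C9, which has the minus charge and the aryl ring. C3 is a methyl end of the isopropyl group, and H3 is one of its hydrogens. Three bonds are drawn to change: H3-C9 forms, H3-C3 breaks and C1-S6 breaks. C3-C1 rises to a double bond, giving propene, `C=CC`. The other product is a thioether, `CSCc1cccc(F)c1` or `CSCc1ccc(F)cc1`.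

The one change: the fluorine is meta to the ring carbon bound to C9 in the 3-fluorophenyl member and para to it in the 4-fluorophenyl member. The ring sits on C9, which gains a bond. The fluorine sits out on that ring, on no atom that gains or loses a bond and next to none.

The forecaster reasoned that the ring tunes how basic C9 is. It reasoned that a less basic C9 should move its proton more reluctantly. A meta fluorine would pull almost purely by induction and dampen that basicity. A para fluorine would pull too, but it should also push lone-pair density back into the ring. The forecaster expected such a remote effect to stay slight. The forecaster expected the two barriers to come out about the same. It expected the 4-fluorophenyl barrier to be slightly lower.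

The level is ωB97M-V/def2-TZVP//B3LYP-D3(BJ)/def2-SVP in the gas phase, the energies are given in electronic energy and a barrier is counted from the reactant at its lowest located minimum, unless something else is named. On the two barriers, the blind forecast that the two barriers would come out about the same does not hold: the barrier in electronic energy above the reactant at its lowest located minimum at ωB97M-V/def2-TZVP//B3LYP-D3(BJ)/def2-SVP in the gas phase for the 4-fluorophenyl member, 21.6 kcal/mol, is lower than that for the 3-fluorophenyl member, 22.7 kcal/mol. The blind forecast of 0.5 kcal/mol for the gap between the two barriers in electronic energy above the reactant at its lowest located minimum at ωB97M-V/def2-TZVP//B3LYP-D3(BJ)/def2-SVP in the gas phase came out 0.6 kcal/mol too small. From one member to the other, the barrier in electronic energy above the reactant at its lowest located minimum at ωB97M-V/def2-TZVP//B3LYP-D3(BJ)/def2-SVP in the gas phase of the 4-fluorophenyl member lies 1.1 kcal/mol below that of the 3-fluorophenyl member.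

Now each transition state. The ring stands on C9. The bonds to ask about next are H3-C9 and its partner H3-C3. H3-C3 at the transition state of the 3-fluorophenyl member, 1.24 Å, is shorter than H3-C9, 1.64 Å, and H3-C9 at the transition state of the 4-fluorophenyl member, 1.66 Å, is longer than H3-C3, 1.23 Å.

For how each bond has progressed, the bond orders are of Wiberg's kind, in the IAO basis, at B3LYP-D3(BJ)/def2-SVP. H3-C3 and H3-C9 are about equally far along at the transition state of the 3-fluorophenyl member. At the transition state of the 4-fluorophenyl member, H3-C3 and H3-C9 are about equally far along.

The third drawn bond is C1-S6. At the transition state of the 3-fluorophenyl member, C1-S6 is further along than H3-C9, and C1-S6 is further along than H3-C3 at the transition state of the 3-fluorophenyl member. At the transition state of the 4-fluorophenyl member, H3-C9 is less advanced than C1-S6, and C1-S6 is further along than H3-C3 at the transition state of the 4-fluorophenyl member. The transition state is early in both members. Set side by side, the two members are about the same in the H3-C9 distance, the H3-C3 distance, the C1-S6 distance, the share of its change in bond order that H3-C9 has made, the share of its change in bond order that H3-C3 has made and the share of its change in bond order that C1-S6 has made, all at the transition state.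

Where the step ends: the reaction energy in electronic energy between the separate, relaxed molecules of the two sides at ωB97M-V/def2-TZVP//B3LYP-D3(BJ)/def2-SVP in the gas phase for the 4-fluorophenyl member, -23.1 kcal/mol, is lower than that for the 3-fluorophenyl member, -20.8 kcal/mol. Last, for the method behind the geometries, the barrier in electronic energy above the reactant at its lowest located minimum at B3LYP-D3(BJ)/def2-SVP in the gas phase for the 3-fluorophenyl member, 12.4 kcal/mol, and that for the 4-fluorophenyl member, 11.4 kcal/mol, are about the same.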